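`[H]/N=C1\C[C:5](=O)[N:7]1[CH3:3].[CH2:9]=[CH2:1]`

I list the bonds that have to be made and broken. C9-H3 forms. C1-C5 forms. C3-H3 breaks. C5-N7 breaks. That is two of each kind. On top of these, C3-N7 rises to a double bond and C1-C9 drops to a single bond.

Now the molecules. One partner is `[H]/N=C1\C[C:5](=O)[N:7]1[CH3:3]`. It holds a ring of four atoms, and C5 and N7 are neighbours in it. C5 carries the carbonyl oxygen. N7 carries the methyl group, whose carbon is C3 and one of whose hydrogens is H3. The other partner is ethene, `[CH2:9]=[CH2:1]`. The product is `[H]/N=C(\C[C:5](=O)[CH2:1][CH3:9])[N:7]=[CH2:3]`. I read it against the start. The small ring is open. C1 is attached to the carbonyl carbon. H3 has moved from the methyl carbon to C9. N7 has a methylene group on a double bond.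

I trace the reacting atoms: H3, C9, C1, C5, N7, C3, and back to H3. At the transition state they form a ring of six atoms.

What is open? Do the hydrogen shift, the new carbon-carbon bond and the ring opening go at once or in sequence? Where on the path is the top? How high is it?

I fix my terms before any numbers: by bond order is meant the Wiberg bond order in the IAO basis. And for the energies, what follows is electronic energy at B3LYP-D3(BJ)/def2-SVP in the gas phase wherever nothing else is named, with each barrier counted from the complex of the two partners.

I start with the hydrogen. It has one bond to give up and one to take on. On these two the calculation finds that along the path C3-H3 and C9-H3 change together. Next I ask how the carbon-carbon bond stands against the hydrogen shift, and along the path C1-C5 lags behind C3-H3. That leaves the ring bond, and along the path C1-C5 changes before C5-N7.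

Now I walk the path. I want a point close to the top, and there I look at where H3 is between its two carbons and at the distance from C1 to the carbonyl carbon: at 26% of the stretch of the path in which the bonds change the electronic energy at B3LYP-D3(BJ)/def2-SVP in the gas phase is 53.1 kcal/mol above the complex of the two partners, with C9-H3 at 1.18 Å (bond order 0.75), C1-C5 at 2.21 Å (0.30), C3-H3 at 1.78 Å (0.19), C5-N7 at 1.47 Å (0.90).

Where is the top itself? In the computed path the transition state comes at 29% of the stretch of the path in which the bonds change. Its height comes out as a barrier of 53.2 kcal/mol in electronic energy above the complex of the two partners at B3LYP-D3(BJ)/def2-SVP in the gas phase. The second level, on the same geometry, gives a barrier of 61.4 kcal/mol in electronic energy above the complex of the two partners at ωB97M-V/def2-TZVP//B3LYP-D3(BJ)/def2-SVP in the gas phase.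

I move on toward the product end. The hydrogen is no longer my concern. What I check now is the bond inside the four-membered ring, next to the new bond at the same carbonyl carbon: at 75% of the stretch of the path in which the bonds change the electronic energy at B3LYP-D3(BJ)/def2-SVP in the gas phase is 33.9 kcal/mol above the complex of the two partners, with C9-H3 at 1.09 Å (bond order 0.95), C1-C5 at 1.58 Å (0.91), C3-H3 at 2.30 Å (0.01), C5-N7 at 1.83 Å (0.37).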